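`[CH:4]#[N+:6][NH-:3].CS(=O)(=O)[C:7]#[N:9]`

Read from the drawing, C4 and N3 of the nitrile imine each bear one hydrogen, C7 of the cyanide bears a methylsulfonyl group, and N9 carries no group, only its triple bond to C7. The step as drawn is `[CH:4]#[N+:6][NH-:3].CS(=O)(=O)[C:7]#[N:9]>>CS(=O)(=O)[c:7]1[nH:3][n:6][cH:4][n:9]1`. As drawn, from left to right, this step is a 1,3-dipolar cycloaddition of a nitrile imine to a cyano group. Two separate molecules stand on the left. One, the nitrile imine, is a chain of three heavy atoms, C4, N6 and N3, with the triple bond C4-N6, the positive formal charge on N6 and the negative formal charge on N3. The other, methanesulfonyl cyanide, holds its cyano group as the triple bond N9-C7. One molecule stands on the right, a neutral triazole with the methylsulfonyl group at C7. Its ring has five members, three nitrogen atoms and two carbon atoms. Two bonds are new on the product side: C4-N9 joins the carbon end of the chain to the cyano nitrogen, and N3-C7 joins the nitrogen end of the chain to the cyano carbon. In the ring as drawn, C4-N6 and N9-C7 are double bonds. The formal charges on N6 and N3 are gone as well. Both reaction energies are taken between the separate, relaxed molecules of the two sides, the reactant side's energy being taken off the product side's; the level is B3LYP-D3(BJ)/def2-SVP in the gas phase, for geometries and harmonic frequencies too; in this class two molecules become one. This step has an electronic reaction energy of -93.2 kcal/mol; with zero-point energy it stands at -86.5 kcal/mol: a correction of +6.7 kcal/mol. Zero-point energy is what vibrations hold even at absolute zero; where two molecules join, part of their translation and rotation turns into new vibrations, which add to the product side's zero-point energy. Leaving the class aside and counting all 22,029 computed steps in which two molecules become one, none larger than 28 non-hydrogen atoms, around a median of +4.5 kcal/mol, four in five of the corrections lie from +3.4 kcal/mol to +5.6 kcal/mol; for a similar step of a class not counted here: add 4.5 kcal/mol to its electronic reaction energy; margin 1.1 kcal/mol. That count is mostly of cycloadditions, though, and a whole class of any kind can lie outside its margin. In this one class 63 steps are counted: median correction +5.4 kcal/mol, four fifths of them between +5.0 kcal/mol and +6.5 kcal/mol; this step lies over that range. The reaction energy with zero-point energy of a further step of this class is estimated by its electronic reaction energy plus 5.4 kcal/mol, the margin being 1.1 kcal/mol, as far as that range reaches from the median; it is the correction's spread that the margin measures: how accurate the reaction energy is at this level is another matter. On this step, by the count of molecules alone, -93.2 kcal/mol plus 4.5 kcal/mol gives -88.7 kcal/mol, 2.2 kcal/mol from the computed -86.5 kcal/mol: outside the count's margin of 1.1 kcal/mol. By the class's median, -93.2 kcal/mol plus 5.4 kcal/mol, the estimate for this step is -87.8 kcal/mol: a gap of 1.3 kcal/mol to the computed -86.5 kcal/mol, outside the class's margin of 1.1 kcal/mol; on this step the class's rule is the closer of the two.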